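How far along its path does the saddle point of this step lie, how does that go with the reaction energy, and does the step go with its class?

The answer starts from the groups at the reacting atoms, which can be read off the reaction as drawn: `C[C:9](Cl)=[C:3]=O.CC(C)[CH:7]=[C:4]=O>>CC(C)[C@H:7]1[C:3](=O)[C@@:9](C)(Cl)[C:4]1=O`. In `C[C:9](Cl)=[C:3]=O`, C9 carries a methyl group and a chlorine atom and has no hydrogen. It is doubly bonded to C3, and C3 is doubly bonded to oxygen and carries no further group. In `CC(C)[CH:7]=[C:4]=O`, C7 carries an isopropyl group and one hydrogen. The central carbon of that isopropyl group stands next to C7 and bears two methyl groups of its own. C7 is doubly bonded to C4, and C4 is doubly bonded to oxygen and likewise carries no further group. Each partner thus brings one substituted carbon and one carbon that bears oxygen.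

As drawn, from left to right, this step is a [2+2] cycloaddition of two ketenes to a cyclobutane-1,3-dione.

In the step, two bonds form between the partners, and each joins the substituted carbon of one partner to the oxygen-bearing carbon of the other. C9-C4 is a new bond between the carbon with the methyl group and the chlorine atom and the oxygen-bearing carbon of the isopropyl partner. C3-C7 is a new bond between the oxygen-bearing carbon of the chlorine partner and the carbon with the isopropyl group. Within the partners, C9-C3 drops to a single bond, and C7-C4 drops to a single bond. Each of C3 and C4 keeps its double bond to oxygen as drawn.

In `CC(C)[C@H:7]1[C:3](=O)[C@@:9](C)(Cl)[C:4]1=O`, C3 is joined to C7 and C9, and C4 is joined to the same two carbons, so a four-membered ring closes with C3 and C4 unbonded to each other. Both ring carbons C3 and C4 are carbonyl carbons. C9 keeps its methyl group and its chlorine atom and now has four carbon or chlorine neighbours. C7 keeps its isopropyl group and its hydrogen. Both C7 and C9 are drawn as stereocentres in the product.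

Energies are electronic, at B3LYP-D3(BJ)/def2-SVP in the gas phase, counted from the complex of the two partners; how far a bond has come means the share made of its change in Wiberg bond order between the path's two ends. The step has a barrier of 19.7 kcal/mol and a reaction energy of -31.3 kcal/mol. The saddle point has C9-C4 at 1.91 Å (bond order 0.46) and C3-C7 at 2.64 Å (bond order 0.14). The 68 steps of its class, computed alike, have a median of 39% for how far the two forming bonds have come at the saddle point, and eight of ten lie between 29% and 47%; here it is 33% on the mean: this step lies inside that span. Up to a reaction energy of -27.8 kcal/mol, their median, these steps make up the more downhill half, with saddle points at a median of 33%; the other half at 43%: in this class the bonds have come less far at the saddle points of the more downhill steps; this step is of the more downhill half. Beside two other classes computed alike, from the most downhill on, each with its median reaction energy and the median of how far the bonds have come at its saddle points: 273 steps of the kind a 1,3-dipolar cycloaddition of a nitrile imine to an alkene: -56.0 kcal/mol, 23%; this step's own class, 68 steps: -27.8 kcal/mol, 39%; 409 steps of the kind a retro-hetero-Diels-Alder loss of carbon dioxide from a 3,6-dihydro-2-pyranone to a diene: -0.4 kcal/mol, 53%. Of every 100 steps of this step's class 99 have the bond in C9-C4's place further along at the saddle point, 1 the one in C3-C7's place, and in 0 the two are level or no call can be made; in this step C9-C4 is the further along. A next step of this step's class has 10 points to allow for around the class's median: eight of ten or more of its steps keep within that; less far the more downhill that next step is.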